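Start with the bonds you have to make in `CC[C:2](C)=[C:8]=O.CCC(C)=[C:1]=[O:6]>>CC/C(C)=[C:1]1\[C@@:2](C)(CC)[C:8](=O)[O:6]1`: C2-C1 and C8-O6. The step drawn here, read from left to right, is a [2+2] cycloaddition of two ketenes to a 4-alkylidene beta-lactone (the diketene type). What are the two molecules? They are the same compound, a ketene with a methyl and an ethyl group on its terminal carbon, and the labels tell you which job each copy has. In the copy with C2 and C8, C2 is that substituted terminal carbon, and C8 is the central ketene carbon, which bears an oxygen that carries no label. In the other copy, C1 is the central ketene carbon and O6 is its oxygen; the terminal carbon there has no label and also bears a methyl and an ethyl group. What do the new bonds join? C2-C1 links the substituted end of one copy to the central carbon of the other. C8-O6 links the central carbon of the copy with C2 to the oxygen of the other copy. And the bonds to break? None breaks outright. C2-C8 drops to a single bond, and C1-O6 drops to a single bond. The unlabelled terminal carbon keeps its double bond to C1. What is new in the product? A four-membered ring of C1, C2, C8 and O6. C2 is now a quaternary stereocentre bearing methyl, ethyl, C1 and C8. C8 holds on to its unlabelled oxygen as a ring carbonyl, and O6 is the ring oxygen between C1 and C8. Electronic energies in the gas phase, barriers from the separated molecules; both levels on geometries from B3LYP-D3(BJ)/def2-SVP. At B3LYP/def2-SVP this step's barrier is 29.2 kcal/mol, at B3LYP-D3(BJ)/def2-SVP 20.8 kcal/mol: a move by -8.4 kcal/mol. For that change the class's median is -6.1 kcal/mol over 266 steps computed alike; eight of ten lie between -7.6 kcal/mol and -4.8 kcal/mol; this step lies under the lower end of that span. The barrier at B3LYP/def2-SVP with the class's median added came within 1.5 kcal/mol of the barrier at B3LYP-D3(BJ)/def2-SVP in eight of ten or more of these steps: allow for as much on a next step of the class. Held against this step: the sum, 23.1 kcal/mol, lies 2.3 kcal/mol from the barrier at B3LYP-D3(BJ)/def2-SVP, 20.8 kcal/mol: outside the allowance.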